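At the reactant end of the path lies the thiosulfinate `CCC[S@@](=O)SC`. The step as drawn runs `CCC[S@@:8](=[O:1])[S:5][CH3:7]>>CCC[S:8][OH:1].[S:5]=[CH2:7]`. Sulfur S8 carries the propyl chain, holds O1 by a double bond and is joined by a single bond to the second sulfur, S5. S5 in turn carries the methyl carbon C7, and H7 is one of the hydrogens on C7. On the right stand the sulfenic acid `CCC[S:8][OH:1]`, in which S8 holds the propyl chain and the hydroxyl group made of O1 and the former H7, and the thiocarbonyl compound `[CH2:7]=[S:5]`, in which S5 and C7 are joined by a double bond.

As drawn, from left to right, this step is a syn elimination of a thiosulfinate over five centres, giving a thiocarbonyl compound and a sulfenic acid.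

Set side by side, the two drawings take H7 from C7 to O1. H7-O1 forms, H7-C7 breaks and S5-S8 breaks. H7-O1 and H7-C7 meet at H7, and S5-S8 joins the two sulfur atoms. As drawn, C7-S5 rises to a double bond and S8-O1 drops to a single bond. S5 stays bonded to C7 and S8 stays bonded to O1 on both sides of the arrow. At the transition state the reacting atoms form a ring: O1, S8, S5, C7 and H7.

Charges are IAO charges and bond orders are Wiberg bond orders in the IAO basis. Unless something else is named, an energy here is an electronic energy at B3LYP-D3(BJ)/def2-SVP in the gas phase and a barrier is counted from the minimum at the reactant end of the path.

The bonds to watch are H7-O1, H7-C7 and S5-S8, and at 1% of the stretch of the path in which the bonds change, the electronic energy at B3LYP-D3(BJ)/def2-SVP in the gas phase is 1.9 kcal/mol above the minimum at the reactant end of the path, with H7-O1 at 1.93 Å (bond order 0.06), H7-C7 at 1.11 Å (0.89), S5-S8 at 2.34 Å (0.70).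

Where on this path does the transition state lie? The transition state lies at 57% of the stretch of the path in which the bonds change.

How far have the three forming and breaking bonds come there, and does that make it early or late? Early or late is judged here by the bond orders: on average the three forming and breaking bonds have come 59% of their way at the transition state (early under 40%, late over 60%), which makes it central; the place on the way, in per cent of the stretch, is a second measure.

How high is this transition state? In the calculation the saddle point carries a barrier that comes to 17.3 kcal/mol in electronic energy above the minimum at the reactant end of the path at B3LYP-D3(BJ)/def2-SVP in the gas phase. Beside it stands a barrier that comes to 28.5 kcal/mol in electronic energy above the minimum at the reactant end of the path at ωB97M-V/def2-TZVP//B3LYP-D3(BJ)/def2-SVP in the gas phase.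

Do H7-C7 and H7-O1, the two bonds that meet at H7, change together or one after the other? Along the path H7-C7 and H7-O1 change together.

And what of S5-S8, the bond between the two sulfur atoms? S5-S8 has made half of its change by 55% of the stretch of the path in which the bonds change. The path has a single stage.

Then the eye returns to H7-O1, H7-C7 and S5-S8, and at 74% of the stretch of the path in which the bonds change, the electronic energy at B3LYP-D3(BJ)/def2-SVP in the gas phase is 14.8 kcal/mol above the minimum at the reactant end of the path, with H7-O1 at 1.03 Å (bond order 0.71), H7-C7 at 1.71 Å (0.16), S5-S8 at 2.64 Å (0.28). At 74% of that stretch the path is not yet at its end: the energy there lies 2.3 kcal/mol above the minimum at the product end of the path. The calculation gives a reaction energy that comes to 12.5 kcal/mol in electronic energy between the minima at the two ends of the path at B3LYP-D3(BJ)/def2-SVP in the gas phase. The def2-SVP basis is too small for the bonds of oxidised sulfur. This step's reaction energy is better taken from ωB97M-V/def2-TZVP, which on the same geometries gives +22.7 kcal/mol.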